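The question is which bonds change in the reaction `C[C:5]1=[C:6](C2OCCO2)[CH2:7][S:3](=O)(=O)[CH2:1]1>>C[C:5]([C:6](C1OCCO1)=[CH2:7])=[CH2:1].O=[S:3]=O` and how high the barrier of this step is.

The reactant `C[C:5]1=[C:6](C2OCCO2)[CH2:7][S:3](=O)(=O)[CH2:1]1` is a five-membered ring of four carbons and one sulfur. S3 carries two doubly bonded oxygens, and its two ring neighbours are the methylene carbons C1 and C7. C1 is joined to C5, which bears a methyl group. C7 is joined to C6, which bears a dioxolane ring, attached through the ring carbon that stands between its two oxygens. C5 and C6 share the one carbon-carbon double bond of the sulfur ring, so both substituents stand on the alkene carbons and neither stands on a carbon bonded to sulfur. The two sides of the ring carry different groups, so C1-S3 and C7-S3 are different bonds: C1-S3 lies on the methyl side and C7-S3 on the dioxolane side.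

On the product side, sulfur leaves with both its oxygens as `O=[S:3]=O`, and it takes no carbon with it. Its count of bonded neighbours goes from four to two. C7-S3 breaks and C1-S3 breaks, and the sulfur ring is gone. The four carbons C1, C5, C6 and C7 remain as the open chain of the diene `[CH2:1]=[C:5](C)[C:6](=[CH2:7])C1OCCO1`. C7-C6 rises to a double bond, C5-C1 rises to a double bond, and C6-C5 drops to a single bond. C1 and C7 keep their two hydrogens each and become the methylene ends of the diene. The methyl group stays on C5 and the dioxolane ring stays on C6, so both substituents end on the inner carbons of the diene. The dioxolane ring, with its three carbons and two oxygens, has no bond that changes.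

What remains is the height of the barrier.

Energies are electronic, at B3LYP-D3(BJ)/def2-SVP; the barrier is counted from the minimum at the reactant end of the path; each number in a solvent rests on single points at the gas-phase geometries and is set against the gas phase; 0.5 kcal/mol or less counts as about the same. For this loss of sulfur dioxide the calculation finds a barrier of 18.9 kcal/mol in the gas phase. For acetonitrile, the conductor-like model raises the barrier by 2.0 kcal/mol; SMD raises it by 2.0 kcal/mol. For toluene, the conductor-like model raises the barrier by 1.2 kcal/mol; SMD raises it by 1.2 kcal/mol. Acetonitrile leaves the barrier 0.8 kcal/mol above where toluene leaves it, both in the conductor-like model. The charges are IAO charges. The labelled atoms are S3 and the four carbons C1, C5, C6 and C7 of the ring as drawn: C7-S3 and C1-S3 break, C7-C6 and C5-C1 each rise to a double bond, and C6-C5 drops to a single bond. Signs aside, the labelled atoms bear 0.65 e less charge at the transition state than at the reactant end of the path. Take 100 steps computed alike whose labelled atoms bear over 0.10 e less charge, signs aside, at the transition state: acetonitrile in the conductor-like model lowers the barrier in 31 of them, leaves it about the same in 38 and raises it in 31; this step is among the 31 with the higher barrier; in SMD acetonitrile raises this step's barrier. With the geometries unchanged, a better level, ωB97M-V/def2-TZVP, gives this step a gas-phase barrier of 33.8 kcal/mol.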